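At the reactant end of the path, before any bond has started to change, there is one open-chain molecule, `C[C-:8]([CH:1]=[CH2:2])[N+:5]#[C:7]C`. At the other end stands `C[C:8]1=[CH:1][CH2:2][C:7](C)=[N:5]1`. The step drawn here, read from left to right, is a 1,5-electrocyclisation of a C-vinyl nitrile ylide.

What does the reactant carry at its reacting atoms? C8 bears the formal negative charge and three groups: a methyl group, the vinyl group made up of C1 and C2, and N5. N5 bears the formal positive charge and is joined to C7 by a triple bond. C7 carries a methyl group and no hydrogen. C1 carries one hydrogen, and C2, the methylene end of the vinyl group, carries two. The two methyl groups thus sit on C8 and C7, while C1 and C2 bear hydrogens alone.

How are these atoms linked? Starting from the methylene end, the sequence runs C2, C1, C8, N5, C7, each atom bonded to the next. Five atoms make up this sequence, and its two ends, C2 and C7, share no bond in the reactant.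

Which bonds change? One bond forms, and none breaks. The new bond is C7-C2, and it joins the two ends of the sequence, so a ring closes. C8-C1 rises to a double bond. C1-C2 drops to a single bond. C8-N5 is drawn as a single bond on both sides of the arrow. N5 and C7 are joined by a triple bond on the left and by a double bond on the right.

What has become of the atoms in the product? The product holds a ring of five atoms, four of them carbon and one nitrogen. C8 keeps its methyl group and now has its double bond to C1. C7 keeps its methyl group and has its double bond to N5. C2 stands between C1 and C7 with both of its hydrogens, and C1 still has its one hydrogen.

Has anything been added or lost? Both structures hold the same atoms, and every hydrogen stays on the carbon that carried it. The formal charges on C8 and N5 are gone from the drawing of the product.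

A bond's progress is the share made of its change in Wiberg bond order from end to end of the path; the energies, electronic, in the gas phase, at B3LYP-D3(BJ)/def2-SVP, count from the minimum at the reactant end of the path. The barrier comes to 11.7 kcal/mol, the reaction energy to -44.0 kcal/mol. The saddle point in numbers: C7-C2 2.44 Å (bond order 0.32). There the forming bond has come 25% of its way; in its class, 66 steps computed alike, the median is 25% and eight of ten lie between 24% and 25%: this step lies at the upper edge of that span, within a point of its end. These steps split at their median reaction energy, -42.9 kcal/mol: the more downhill half has its saddle points at a median of 24%, the other half at 25%: within a point of each other: in this class the two halves do not part; this step is of the more downhill half. Beside two other classes computed alike, from the most downhill on, each with its median reaction energy and the median of how far the bonds have come at its saddle points: this step's class, 66 steps: -42.9 kcal/mol, 25%; a hetero-Diels-Alder reaction of a diene with a heterodienophile, 617 steps: -15.4 kcal/mol, 43%; a Diels-Alder reaction of an azine with an alkene, 221 steps: -6.9 kcal/mol, 42%. A next step of this step's class has one point to allow for around the class's median: eight of ten or more of its steps keep within that. For steps of this kind the more reliable ωB97M-V/def2-TZVP puts the reaction energy about 8 kcal/mol lower than B3LYP-D3(BJ)/def2-SVP does, which would make it about -52 kcal/mol for this step. At ωB97M-V/def2-TZVP the median reaction energy for this step's class would be about -51 kcal/mol in place of -42.9 kcal/mol. At ωB97M-V/def2-TZVP the median reaction energy for the Diels-Alder reaction of an azine with an alkene would be about -13 kcal/mol in place of -6.9 kcal/mol.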